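In the reactant, `CC1(C(F)(F)F)CC[C:7](=[O+:4][O-:3])[CH2:9]C1`, the ring carbon C7 bears the two oxygens of the carbonyl oxide, and its ring neighbour C9 is a methylene carbon carrying H9 and one further hydrogen. The product, `C[C@@]1(C(F)(F)F)CC[C:7]([O:4][OH:3])=[CH:9]C1`, has a hydroperoxy group on C7. As drawn, from left to right, this step is a 1,4-shift of a hydrogen from the syn alkyl group of a carbonyl oxide to its end oxygen.

The reactant's ring has six carbon atoms. One of them, across the ring from C7, bears a methyl group and a trifluoromethyl group. In the reactant, C7 is doubly bonded to O4, which carries a formal positive charge, and the end oxygen O3 carries a formal negative charge. On the product side, O3-H9 is the new bond and C9-H9 is gone. C7-O4 drops to a single bond, and C9-C7 rises to a double bond. The product has no formal charges, and C9 carries one hydrogen. The carbon with the methyl and trifluoromethyl groups is drawn there with a defined configuration, and its two ring branches differ: one methylene links it to C9, and two methylenes link it to C7.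

The energies are electronic, in the gas phase; one set of geometries, optimised at B3LYP-D3(BJ)/def2-SVP, serves both levels; a reaction energy is the difference between the reactant and the product, each at its lowest located minimum. This step's reaction energy is -24.2 kcal/mol at M06-2X/def2-TZVP and -22.4 kcal/mol at ωB97M-V/def2-TZVP; the shift is +1.8 kcal/mol. In this class, with 63 steps counted, the shift has a median of +1.7 kcal/mol, eight of ten from +1.3 kcal/mol to +2.2 kcal/mol; this step, not one of those counted, lies inside that span. As to a further step of the class, the reaction energy at ωB97M-V/def2-TZVP is estimated as the one at M06-2X/def2-TZVP plus 1.7 kcal/mol, with a margin of 0.5 kcal/mol, that span's farthest reach from its median; the margin tells how well the one level can stand in for the other in this class, not how accurate either is. Worked on this step, -24.2 kcal/mol plus 1.7 kcal/mol makes -22.5 kcal/mol, where ωB97M-V/def2-TZVP gives -22.4 kcal/mol, a gap of 0.1 kcal/mol, inside the margin; without the median shift the two values lie 1.8 kcal/mol apart.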